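Question: how do the barriers of the step `C#[C:9][C@@H:8](O)[CH:6]=[O:4]>>C#[C:9][C@H:6]1[O:4][C@@H:8]1O` compare between two calculations on one set of geometries, and what allowance does that give for a next step of this kind?

In the reactant `C#[C:9][C@@H:8](O)[CH:6]=[O:4]`, C8 carries a hydroxyl group, a hydrogen and the ethynyl group, whose inner carbon is C9, and C8 is bonded to the aldehyde carbon C6, which carries a hydrogen and is double-bonded to O4. Sorted by what happens to the bonds, this step stands with steps that start from one molecule, from two public data sets, recomputed alike, in which likewise a carbon-carbon bond forms, a carbon-oxygen bond forms, a carbon-carbon bond breaks and a carbon-oxygen double bond becomes a single bond. Of a structure only the changing bonds, and which of them have an atom in common, decide on membership; 10 non-hydrogen atoms is the largest member's size.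

Read along its chain, the reactant has four carbons in a row: C6, C8, C9 and the unlabelled terminal carbon of the alkyne, which carries a hydrogen. C8-C9 breaks and C6-C9 forms in the same step, which carries the ethynyl group from C8 over to C6. In the same step the carbonyl oxygen O4 bonds to C8: C8-O4 forms and C6-O4 drops to a single bond. The product `C#[C:9][C@H:6]1[O:4][C@@H:8]1O`, an isomer of the reactant, is an epoxide: its new feature is a three-membered ring of C6, O4 and C8, in which C6 now bears the ethynyl group and a hydrogen, and C8 the hydroxyl group and a hydrogen.

Electronic energies in the gas phase, barriers from the minimum at the reactant end of the path; both levels on geometries from B3LYP-D3(BJ)/def2-SVP. 67.2 kcal/mol at M06-2X/def2-TZVP, 66.9 kcal/mol at ωB97M-V/def2-TZVP: this step's barrier moves by -0.3 kcal/mol between the two. Eight of ten of the 119 steps of its class computed alike show a move between -1.3 kcal/mol and +2.0 kcal/mol, with a median of +0.6 kcal/mol: this step lies inside that span. The class's median move, +0.6 kcal/mol, is smaller than the allowance, so it is the allowance that counts; the barrier at ωB97M-V/def2-TZVP of a next step computed alike is estimated by its barrier at M06-2X/def2-TZVP with the class's median added, give or take 1.9 kcal/mol: it held in eight of ten or more of these steps. This step's own barriers, 67.2 kcal/mol at M06-2X/def2-TZVP and 66.9 kcal/mol at ωB97M-V/def2-TZVP, differ by 0.3 kcal/mol; the class's median added gives a sum of 67.8 kcal/mol, 0.9 kcal/mol away: within the allowance; here the barrier at M06-2X/def2-TZVP taken as it is lies nearer than the sum. This step is itself among the 119 steps counted.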